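`Fc1ccc(C[N+:6]([B-:1](F)(F)[CH2:5][CH:9]=[CH2:2])=[CH2:7])cc1`

How does the allyl group get from boron over to the imine carbon in this adduct, and what does the crossing cost?

Let us take it patiently, beginning with the two bonds that decide the matter: C2-C7 has to be made and C5-B1 has to be broken, in this reaction: `Fc1ccc(C[N+:6]([B-:1](F)(F)[CH2:5][CH:9]=[CH2:2])=[CH2:7])cc1>>Fc1ccc(C[N:6]([B:1](F)F)[CH2:7][CH2:2][CH:9]=[CH2:5])cc1`. As drawn, from left to right, this step is a transfer of the allyl group from boron to the imine carbon within the adduct of an allylborane with an imine, over a ring of six, giving an aminoborane.

Read the reactant atom by atom. B1 carries two fluorines and C5, and it is bonded to N6. N6 bears the formal plus charge and B1 the formal minus charge. C5 is joined to C9, and C9 has a double bond to C2. N6 has a double bond to C7 and also holds the fluorobenzyl group. Read from C2 through C9, C5, B1 and N6 to C7, these atoms form a chain of six, so C2-C7 closes a ring of six.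

The drawing asks for more than the two bonds named so far. C2-C9 drops to a single bond, C9-C5 rises to a double bond, and N6-C7 drops to a single bond. B1-N6 is drawn as a single bond on both sides of the arrow. On the right-hand side the formal charges are gone, C5 is a methylene end, and C2 is a methylene group between C7 and C9. B1 has three neighbours there: its two fluorines and N6.

Two conventions come next. Unless something else is named, an energy here is an electronic energy at B3LYP-D3(BJ)/def2-SVP in the gas phase and a barrier is counted from the minimum at the reactant end of the path. Bond orders are Wiberg bond orders in the IAO basis and charges are IAO charges.

Watch C2-C7 and C5-B1 along the path: once 25% of the stretch of the path in which the bonds change lies behind, the electronic energy at B3LYP-D3(BJ)/def2-SVP in the gas phase has come to 6.9 kcal/mol above the minimum at the reactant end of the path; C2-C7 measures 2.45 Å (bond order 0.16), C5-B1 measures 1.72 Å (0.75).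

How high is the pass? The calculation gives a 10.2 kcal/mol barrier at B3LYP-D3(BJ)/def2-SVP in the gas phase, in electronic energy, above the minimum at the reactant end of the path. Beside it stands a 14.3 kcal/mol barrier at ωB97M-V/def2-TZVP//B3LYP-D3(BJ)/def2-SVP in the gas phase, in electronic energy, above the minimum at the reactant end of the path.

Where does the transition state lie? 45% of the stretch of the path in which the bonds change lies before the transition state, and judged by how far the bond changes have come, the transition state is early. At that saddle point the six reacting atoms form a boat.

Do C2-C7 and C5-B1 change together, or one after the other? Along the path C2-C7 and C5-B1 change together. Along the path the bonds change in one stage. For the two bonds in turn, C2-C7 reaches half of its change at 49% of the stretch of the path in which the bonds change, and C5-B1 reaches half of its change at 53% of that stretch.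

Turn again to C2-C7 and C5-B1: once 76% of the stretch of the path in which the bonds change lies behind, the electronic energy at B3LYP-D3(BJ)/def2-SVP in the gas phase has come to 6.5 kcal/mol below the minimum at the reactant end of the path; C2-C7 measures 1.71 Å (bond order 0.88), C5-B1 measures 2.25 Å (0.16).

At 76% of that stretch the path is not yet at its end: the energy there lies 19.2 kcal/mol above the minimum at the product end of the path. The step as a whole comes with a -25.7 kcal/mol reaction energy at B3LYP-D3(BJ)/def2-SVP in the gas phase, in electronic energy, between the minima at the two ends of the path.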